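The forecaster could see the two reactants, `C[CH:1]=[O:6]` and `N[CH2:8][C:4](N)(O)[OH:3]`, the two products, `N[C:4](O)=[O:3]` and `C[CH:1]([OH:6])[CH2:8]N`, and the list of bonds that change. It could see no geometry of the saddle point and no energy.

The drawn structures say this much. C1-C8 forms and O6-H3 forms. C8-C4 breaks and H3-O3 breaks. C4-O3 rises to a double bond, and C1-O6 drops to a single bond. The reacting atoms are C1, O6, H3, O3, C4 and C8. The aminomethyl carbon C8 is bonded to C4 in the reactant and to C1 in the product, and H3 sits on O3 in the reactant and on O6 in the product.

On the barrier, the forecaster reasoned that C8 is a saturated carbon that would have to keep partial bonds to both C4 and C1. Otherwise, it thought, C8 would carry carbanion character that the neighbouring amino group should steady only poorly. The forecaster judged that handing over a saturated carbon in this manner should be costly. It expected some relief from the amino and hydroxyl groups on C4, which should push the leaving carbon out. It also expected the proton transfer to make the aldehyde a readier acceptor. The forecaster assumed that attraction between the two assembled reactants would take a further bit off.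

On the geometry, the forecaster reasoned that the proton should be further along than the carbon. It argued that a shifted proton would give alkoxide-like push at O3 and a cation-like acceptor at C1. The forecaster therefore expected H3-O3 to be clearly stretched. It expected C1-C8 to be still long. With the proton well shifted and the carbon between its two partners, the forecaster judged that the transition state would be central.

The RGD1 data set gives the saddle point and the energies: electronic energies at B3LYP-D3/TZVP in the gas phase, each side as the set optimised it, each molecule on its own. Ours, on the set's geometries, are the bond orders (Wiberg, IAO basis) and the IAO charges, at B3LYP-D3(BJ)/def2-SVP. The set assigned the saddle point to this reaction with a trained classifier, and it reports no path followed from it at a DFT level.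

I take the carbon transfer before the proton. The optimised saddle point has C1-C8 measuring 2.38 Å at the transition state. The forecast of 2.20 Å for C1-C8 is 0.18 Å shorter than the calculated value. The bond that C8 gives up appears as C8-C4 measuring 2.33 Å, and the bond orders of this pair are a C1-C8 bond order of 0.30 and a C8-C4 bond order of 0.34.

Next the proton. The same structure shows H3-O3 measuring 1.04 Å. As for that oxygen-hydrogen distance: the forecast of 1.35 Å for H3-O3 is 0.31 Å longer than the calculated value. The new partner of the proton comes with O6-H3 measuring 1.41 Å. In bond orders, the bond order of H3-O3 at the transition state, 0.61, is larger than that of C8-C4, 0.34.

How far has each bond come at the saddle point? For the two forming bonds, C1-C8 has made 32% of its change in bond order at the transition state, and O6-H3 has made 28% of its change in bond order. For the two breaking bonds, C8-C4 has made 64% of its change in bond order, and H3-O3 has made 29% of its change in bond order. At the transition state, H3-O3 is less advanced than C8-C4. The forecaster's guess that the proton would be further along than the carbon does not hold. Across all four, the four forming and breaking bonds have made 38% of their change in bond order on average at the transition state, and the calculation attaches a synchronicity of 0.78 at the transition state. On the look of the transition state, the blind forecast that the transition state would be central does not hold: the saddle point is early.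

Now the energies. Between the two sides the data set has a -15.4 kcal/mol reaction energy. For the way back it has a 68.9 kcal/mol reverse barrier above the separate products. In the forward direction there is a barrier above the separate reactants that comes to 53.5 kcal/mol. The blind forecast of 45.0 kcal/mol for the barrier lies 8.5 kcal/mol under the calculated value.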